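An answer starts with the bonds that form and break, and they are read from this step at a rhodium complex: `[RhH:1]<-1(<-[C-:2]#[O+])(<-[CH2:3]=[CH:5]1CO[C@]1(C(F)(F)F)OC(Nc2c1cc(cc2)Cl)=O)(<-[C-]#[O+])<-[P](C(C)(C)C)(C(C)(C)C)C(C)(C)C>>[Rh:1](<-[C-]#[O+])([C@H:5]([CH3:3])CO[C@@]1(C(F)(F)F)c2cc(Cl)ccc2NC(O1)=O)(<-[C-:2]#[O+])<-[P](C(C)(C)C)(C(C)(C)C)C(C)(C)C`

By the drawing, C3-H1 forms, and Rh1-H1 and Rh1-C3 break. What happens here is a hydride shift from rhodium to the end carbon of a bound alkene. In the starting complex Rh1 bears tri-tert-butylphosphine and two carbon monoxide ligands. The metal also carries H1 and holds the alkene C3-C5 side-on. Behind structures and energies stands a neural network potential named OrbMol v2.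

The alkene is the end of a side chain. From C5 a methylene group leads to an oxygen, and that oxygen sits on a ring carbon bearing a trifluoromethyl group. This ring carbon belongs to a cyclic carbamate fused to a chlorinated benzene ring, and its stereocentre takes no part in the step.

Across the step, the phosphine and the carbon monoxide ligands stay on the metal, while H1 leaves the metal for C3. C3 ends as a methyl group. C5 stays on rhodium through a single bond and becomes a new stereocentre, carrying hydrogen, C3 and the methylene group.

The drawing leaves several matters open. How does the alkene lie against the metal hydride at the start? The alkene starts turned across the bond from Rh1 to H1 and must line up on the way. How many ligand arrangements around rhodium entered the calculation? One arrangement of the ligands was computed.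

The shape along the path comes next. How far has the hydrogen travelled at the saddle point? At the saddle point C3-H1 is 1.55 Å, after the step 1.09 Å. Rh1-H1 goes from 1.54 Å before the step to 1.61 Å at the transition state. Does the metal keep its hold on the alkene carbons there? Rh1-C3 is 2.29 Å at the transition state, and Rh1-C5 comes to 2.25 Å at the saddle point. What becomes of the bond between the alkene carbons? C5-C3 is 1.39 Å before the step, 1.41 Å at the saddle and 1.54 Å after the step. What happens at the rest of the metal centre? Rh1-C2 passes from 1.92 Å before the step to 1.98 Å at the saddle point, and at the saddle point the angle C5-Rh1-H1 comes to 76°.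

OrbMol v2 approximates ωB97M-V/def2-TZVPD; a small network taught at this level on similar steps corrected its electronic energies. The energies complete the walk. Energies are gas-phase electronic energy, measured from the starting minimum. The step passes through a saddle point 14.6 kcal/mol above the start. A single starting conformer lies behind the barrier. End minus start is 0.0 kcal/mol, too little to call one the lower. Electronic energies include no zero-point energy, while a hydrogen moves in this step.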